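A: On seeing `C[Si](C)(C)O[C:2]1=[CH:9][CH2:8]S[CH2:6]1>>C[Si](C)(C)O[c:2]1[cH:9][cH:8]s[cH:6]1.[H][H]`, the forecaster thought of both hydrogens leaving in one event. As drawn, from left to right, this step is a loss of dihydrogen from a five-membered ring (a 1,4-elimination across the ring). The ring carbons C6 and C8 are both joined to the sulfur, and each carries one departing hydrogen, H6 on C6 and H8 on C8. The siloxy group stands on C2. H8-C8 and C6-H6 break, and H8-H6 forms.

B: What did the forecaster make of the cost?

A: The forecaster judged the step intrinsically costly. It reasoned that H8 and H6 must come close to each other while C6 and C8 rehybridize.

B: Would the substituent or the sulfur help?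

A: The forecaster reasoned that the siloxy group should not shift the barrier much. It thought the sulfur should help by keeping the two hydrogens within reach.

B: And the shape of the saddle point?

A: The forecaster reasoned that the gain on forming the product ring should draw the transition state toward the reactant side, but it judged that the transition state would stay central. It pictured the breaking carbon-hydrogen bonds as clearly stretched. It expected H8-H6 to be close to its final length yet still elongated.

B: Now the calculation. How high is the climb?

A: What follows is electronic energy at ωB97M-V/def2-TZVP on geometries from B3LYP-D3(BJ)/def2-SVP in the gas phase, with each barrier counted from the reactant at its lowest located minimum, wherever nothing else is named. With the saddle point and the minima on both sides kept as optimised at B3LYP-D3(BJ)/def2-SVP, the barrier in electronic energy above the reactant at its lowest located minimum in the gas phase comes to 61.7 kcal/mol at B3LYP-D3(BJ)/def2-SVP, 65.6 kcal/mol at B3LYP-D3(BJ)/6-31G(d), 61.6 kcal/mol at PBE0-D3(BJ)/def2-SVP, 67.2 kcal/mol at ωB97X-D/def2-SVP and 64.9 kcal/mol at ωB97M-V/def2-TZVP. The blind forecast of 46.0 kcal/mol for the barrier in electronic energy above the reactant at its lowest located minimum at ωB97M-V/def2-TZVP//B3LYP-D3(BJ)/def2-SVP in the gas phase was 18.9 kcal/mol too low.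

B: Is this one saddle point on one path?

A: The optimised structure has a single imaginary frequency of 1527i cm-1, and the path runs in one stage.

B: Which motion dominates that mode?

A: Of the stretching of the three forming and breaking bonds in the imaginary mode, H8-H6 makes up 50%; of the stretching of the three forming and breaking bonds in the imaginary mode, H8-C8 makes up 25%; of the stretching of the three forming and breaking bonds in the imaginary mode, C6-H6 makes up 25%.

B: Take the bond between the two hydrogens.

A: The product side of the path has H8-H6 at 0.76 Å at the product end of the path. The saddle point has H8-H6 at 1.04 Å at the transition state. The forecast of 1.03 Å for H8-H6 was 0.01 Å too short, which counts as a hit.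

B: And the carbon on the right of the sulfur, with its hydrogen?

A: The path opens with C6-H6 at 1.10 Å at the reactant end of the path. In the calculation the saddle point has C6-H6 at 1.54 Å at the transition state. The forecast of 1.45 Å for C6-H6 was 0.09 Å too short, which counts as a hit.

B: What of the C8 side?

A: There the reactant end has H8-C8 at 1.10 Å at the reactant end of the path, and the saddle point has H8-C8 at 1.55 Å at the transition state. H8-C8 at the transition state, 1.55 Å, and C6-H6, 1.54 Å, are about the same.

B: What happens to the charge on the two departing hydrogens?

A: By bond order is meant the Wiberg bond order in the IAO basis, by charge the IAO charge, at B3LYP-D3(BJ)/def2-SVP. On H8 the path opens with 0.14 e on H8 at the reactant end of the path, and the saddle point has -0.01 e on H8 at the transition state. On H6 the path opens with 0.14 e on H6 at the reactant end of the path, and the saddle point has 0.01 e on H6 at the transition state.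

B: How far has each bond come at the saddle point?

A: The three bonds that form or break carry a bond order of 0.45 for H8-H6, a bond order of 0.45 for H8-C8 and a bond order of 0.45 for C6-H6. The ring bonds carry a bond order of 1.28 for C8-C9, a bond order of 1.22 for C2-C6 and a bond order of 1.51 for C9-C2.

B: And as progress along the path?

A: H8-H6 has made 45% of its change in bond order, H8-C8 has made 52% of its change in bond order, and C6-H6 has made 52% of its change in bond order. The three forming and breaking bonds have made 50% of their change in bond order on average, with a synchronicity of 0.95 at the transition state. The blind forecast that the transition state would be central holds: this is a central transition state.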